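In `CO[C:6](=[O:1])[CH-:8][N+:5]#[C:4]c1cccc(C#N)c1>>CO[c:6]1[o:1][c:4](-c2cccc(C#N)c2)[n:5][cH:8]1`, one bond has to be made, C4-O1, and none has to be broken outright. O1 is the carbonyl oxygen of the ester group on C6. C4 is triple-bonded to N5 and carries the aryl ring with its cyano group. The rest of the change is a rewriting of bonds that stay in place. C6-O1 drops to a single bond. C8-C6 gains double-bond character. C4-N5 is drawn as a triple bond on the left and as a ring bond on the right. The left side carries a negative formal charge on C8 and a positive one on N5, and the right side carries no formal charges. The product holds a five-membered ring with one oxygen and one nitrogen in it.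

The step drawn here, read from left to right, is a ring closure of a C-acyl nitrile ylide to an oxazole.

A sceptic has three things to pin down. How high is the saddle point between the two ends? Does that height stay put when the structures stay and the level of theory changes? And where does the step lead?

A height has a meaning once its terms are fixed. Unless the sentence names something else, read every energy as electronic energy at ωB97M-V/def2-TZVP on geometries from B3LYP-D3(BJ)/def2-SVP in the gas phase and every barrier as measured from the reactant at its lowest located minimum.

On the first question, the calculation finds a barrier that comes to 6.0 kcal/mol in electronic energy above the reactant at its lowest located minimum at ωB97M-V/def2-TZVP//B3LYP-D3(BJ)/def2-SVP in the gas phase.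

The second question calls for a test in which the structures are held and the energies are taken anew. Across the levels at hand, on the geometries optimised at B3LYP-D3(BJ)/def2-SVP, the saddle point's and those of the minima on both sides, the barrier in electronic energy above the reactant at its lowest located minimum in the gas phase comes to 6.0 kcal/mol at B3LYP-D3(BJ)/def2-SVP, 6.8 kcal/mol at M06-2X/6-31G(d), 7.4 kcal/mol at ωB97X-D/6-311+G(d,p), 7.4 kcal/mol at ωB97X-D/def2-TZVP and 6.0 kcal/mol at ωB97M-V/def2-TZVP.

What has to be known next is the shift of each level against the one that supplied the geometries. The comparison opens with this result: with B3LYP-D3(BJ)/def2-SVP as the reference, M06-2X/6-31G(d)//B3LYP-D3(BJ)/def2-SVP moves the barrier, counted from the reactant at its lowest located minimum, by no more than 0.8 kcal/mol, in electronic energy in the gas phase: the two values count as about the same.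

The next comparison brings a different answer: with B3LYP-D3(BJ)/def2-SVP as the reference, ωB97X-D/6-311+G(d,p)//B3LYP-D3(BJ)/def2-SVP gives a barrier, counted from the reactant at its lowest located minimum, that is 1.4 kcal/mol higher, in electronic energy in the gas phase.

The third of these comparisons remains to be checked: with B3LYP-D3(BJ)/def2-SVP as the reference, ωB97X-D/def2-TZVP//B3LYP-D3(BJ)/def2-SVP gives a barrier, counted from the reactant at its lowest located minimum, that is 1.4 kcal/mol higher, in electronic energy in the gas phase.

That leaves the destination of the step, the ring on the right of the drawing.

The path shows a reaction energy of -24.5 kcal/mol in electronic energy between the minima at the two ends of the path at B3LYP-D3(BJ)/def2-SVP in the gas phase.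

The path also shows a reaction energy of -31.0 kcal/mol in electronic energy between the minima at the two ends of the path at ωB97M-V/def2-TZVP//B3LYP-D3(BJ)/def2-SVP in the gas phase.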